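Start with the bonds of this step: `[Au+:1]<-1(<-[C:5](#[C:3]1C)c1ccc(cc1[NH2:4])-c1cc(c2c(C)c(C(OCC)=O)oc2c1)O)<-[C:2]1N(C(C)=C(N1C)C)C>>[Au:1](<-[C:2]1N(C)C(C)=C(N1C)C)[C:5]1c2ccc(-c3cc(c4c(c3)oc(C(=O)OCC)c4C)O)cc2[NH2+:4][C:3]=1C`. In the drawing C3-N4 forms while Au1-C3 breaks. OrbMol v2 (a neural network potential) supplied coordinates and energies. An arrow marks a ligand atom that lends electrons to the metal, and neighbouring carbons with arrows are held side-on as one unit. In the starting complex Au1 holds a tetramethyl imidazolylidene carbene. Au1 also holds the alkyne C5-C3: C5 carries the aryl ring, C3 carries a methyl group, and N4 is an amino nitrogen on the ring carbon next to the one bearing C5. The step is the closure of a five-membered ring by a neighbouring heteroatom on a gold-bound alkyne. The complex holds one positive charge, and the counterion was left out.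

The forecaster had the structures, the type of step, the method and a remark on the start, and no number. The forecaster took the carbene for a strong donor that left the gold cation only mildly electrophilic, holding the alkyne side-on and probably already unevenly. Closure, it reasoned, needed the metal to slip toward C5 while C3 took on positive character and accepted N4, with the methyl group stabilising that charge at the price of slight crowding and the remote benzofuran-type group adding little. The main cost, the forecaster judged, was geometric: in this endo closure the nitrogen lone pair had to twist out of conjugation with its ring and reach across an almost linear alkyne that had to bend, and aniline nitrogen was only a modest nucleophile. From this it expected a middling barrier and a fairly advanced saddle point. For the end, the forecaster weighed a new carbon-nitrogen sigma bond and a strong gold-vinyl bond against the lost alkyne pi bond, the lost nitrogen conjugation and charge gathered on an ammonium centre with nothing around it to help. The electron-rich vinyl gold unit and the carbene seemed to relieve that charge, and ring strain looked modest, so it settled on mild exothermicity.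

OrbMol v2 approximates ωB97M-V/def2-TZVPD, and a small network taught at this level on similar steps corrected the electronic energies. Zero-point energy is left out of the electronic energies. The scale is gas-phase electronic energy, from the starting minimum, if nothing else is said. The step needs a 13.1 kcal/mol barrier in electronic energy. The barrier rests on one starting conformer. The guess of 15.0 kcal/mol for the barrier in electronic energy lay 1.9 kcal/mol too high. The calculation also gives an activation barrier of 14.7 kcal/mol in free energy (298 K, one atmosphere, low modes treated after Grimme). The thermal terms stem from the uncorrected potential. Counted from the start, the final form is 7.6 kcal/mol lower in electronic energy. For the end minus the start in electronic energy the forecast stood at -9.0 kcal/mol, 1.4 kcal/mol too low. In free energy at 298 K the end lies at -1.7 kcal/mol against the start. The end faces a return barrier of 20.7 kcal/mol in electronic energy.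

How far has the ring closed at the transition state? C3-N4 is 2.31 Å in the transition state and 1.52 Å at the end. For C3-N4 at the transition state the forecast stood at 2.00 Å, 0.31 Å too short. How far has the metal left C3? Au1-C3 is 2.23 Å at the start, 2.69 Å in the transition structure and 3.04 Å at the end. On Au1-C3 at the saddle point the forecaster gave 2.65 Å, which is 0.04 Å too short. Where does the metal go instead? At the start Au1-C5 is 2.23 Å, at the saddle point 2.09 Å, at the end 2.05 Å. Au1-C3 and Au1-C5 are equally long at the start, so the guess that the alkyne was already bound unevenly did not hold. The angle Au1-C5-C3 is 74° at the start, 104° in the transition structure and 127° at the end. C5-C3 stands at 1.26 Å at the saddle point, against 1.23 Å at the start and 1.34 Å at the end. The angle C2-Au1-C5 is 177° at the transition state and 179° at the end. The other steps of the cycle were not computed.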